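`C[N:8]([C:3](c1ccco1)=[O:6])[SiH:2](C)C`

On the left, N8 carries three groups: a methyl group, the silicon atom Si2 and the carbonyl carbon C3, and C3 in turn bears a furan ring and a double bond to O6: `C[N:8]([C:3](c1ccco1)=[O:6])[SiH:2](C)C>>C/[N:8]=[C:3](\c1ccco1)[O:6][SiH:2](C)C`. The step drawn here, read from left to right, is a 1,3-shift of a silyl group from nitrogen to oxygen.

Take the silicon end of the molecule. Si2 holds two methyl groups and one hydrogen, and these three stay on it on both sides of the arrow. Its fourth partner is what differs. In the reactant that partner is N8, and O6 has no bond to silicon: the chain from Si2 to O6 runs through N8 and C3. The oxygen O6 is a carbonyl oxygen with C3 as its one neighbour. The furan ring has four carbons and one oxygen, and it is joined to C3 through the ring carbon next to the ring oxygen. No bond inside this ring changes, and the bond from C3 to the ring stays, as does the methyl group on N8.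

Four bonds change in this one step. Si2-N8 breaks and Si2-O6 forms. N8-C3 rises to a double bond, and C3-O6 drops to a single bond.

The product is new in its carbon-nitrogen double bond and its silicon-oxygen bond. N8 now bears the methyl group and the double bond to C3, and O6 links C3 to the dimethylsilyl group. As drawn, the methyl group on N8 stands across the new double bond from O6, on the side of the furan ring.

Barriers from the reactant at its lowest located minimum, in electronic energy, in the gas phase, on geometries optimised at B3LYP-D3(BJ)/def2-SVP. This step's barrier is 15.1 kcal/mol at B3LYP/def2-SVP and 15.7 kcal/mol at B3LYP-D3(BJ)/def2-SVP: it moves by +0.6 kcal/mol. The class's own record, 137 steps computed alike: a median move of +1.0 kcal/mol, eight of ten from +0.6 kcal/mol to +1.5 kcal/mol: this step lies at the lower edge of that span. A next step of this class computed alike: its barrier at B3LYP/def2-SVP plus the class's median, give or take 0.5 kcal/mol, is what to expect at B3LYP-D3(BJ)/def2-SVP: it held in eight of ten or more of these steps. For this step the sum is 16.1 kcal/mol and the barrier at B3LYP-D3(BJ)/def2-SVP 15.7 kcal/mol: 0.4 kcal/mol apart, within the allowance; with nothing added the two barriers lie 0.6 kcal/mol apart; this step is one of the 137 steps counted.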